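`C[C:7](=[O:4])[C:1](C(F)F)=[C:9]=[O:10].C[C:6]#[CH:5]>>C[c:7]1[o:4][c:6](C)[cH:5][c:9](=[O:10])[c:1]1C(F)F`

`C[C:7](=[O:4])[C:1](C(F)F)=[C:9]=[O:10].CO[C:6]#[CH:5]>>CO[c:6]1[o:4][c:7](C)[c:1](C(F)F)[c:9](=[O:10])[cH:5]1`

One class holds both reactions shown: taken from left to right as drawn, either one is a [4+2] cycloaddition of an alpha-oxoketene with an alkyne to a 4H-pyran-4-one.

The single change between the two structures lies on C6 of the alkyne: the methyl member carries a methyl group there, and the methoxy member carries a methoxy group, bound through its oxygen atom. The left-hand side of each reaction holds two molecules. One is the alpha-oxoketene, in which C7 is double-bonded to O4, C7 is joined to C1, and C1 is double-bonded to C9, the ketene carbon that bears O10. The other is the terminal alkyne, with its triple bond C6-C5. The right-hand side holds one molecule, a six-membered ring made up of O4, C6, C5, C9, C1 and C7, with O10 outside the ring on C9. In both members, this ring has two bonds that the left-hand side lacks: O4-C6 and C9-C5. Neither member loses a bond outright. Of the bonds already present, O4-C7 drops to a single bond, C1-C9 drops to a single bond, C6-C5 drops to a double bond, and C7-C1 rises to a double bond. The changed group stands directly on an atom whose bonds change: on the left on the alkyne carbon C6, on the right on the same atom, now a ring carbon bonded to O4 and C5.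

The reaction energies compared come from the single level B3LYP-D3(BJ)/def2-SVP, for the gas phase; lower means more negative or less positive, and a lower member is named only where the two differ by more than 1.0 kcal/mol; the four numbers rest on the structures optimised at B3LYP-D3(BJ)/def2-SVP, on which the harmonic frequencies are computed at the same level; both reaction energies are defined alike: the difference between the separate, relaxed molecules of the two sides, with the left-hand side subtracted; in the free energies the temperature is 298.15 K and each molecule is an ideal gas at 1 atm; where two molecules become one, the free motion of two is traded for vibration in one, and the entropy so lost puts the reaction energy in free energy above the electronic one. In electronic energy the methyl member shows a reaction energy of -66.6 kcal/mol, the methoxy member one of -78.8 kcal/mol: a difference of 12.2 kcal/mol, and the methoxy member lies lower. The methyl member has a reaction energy of -46.2 kcal/mol in free energy, the methoxy member one of -56.8 kcal/mol; the methoxy member's reaction energy is the lower of the two, by 10.6 kcal/mol. Subtracting the methyl member's reaction energy from the methoxy member's gives the energy of a formal exchange: the methoxy member's reaction forwards, the methyl member's backwards. From electronic energy to free energy, +20.4 kcal/mol is the shift of the methyl member's reaction energy and +22.0 kcal/mol that of the methoxy member's; that takes the difference from -12.2 kcal/mol to -10.6 kcal/mol: a change of 1.6 kcal/mol. For 335 counted pairs from 231 reactions of the class, 0.5 kcal/mol is the median size of a difference's change, 18.8 kcal/mol that of a reaction energy's shift; in eight pairs out of ten the change is 1.1 kcal/mol or less; for the 218 pairs that can be ranked in electronic energy, the ranking in free energy is the same in 202, reversed in none and too close to call in 16; the pairs counted for the class include this pair. If a further pair from the class is to be judged, the difference in free energy can be put equal to the one in electronic energy, a rule that is off by 1.1 kcal/mol or less eight times out of ten; of the 218 ranked pairs the ranking survives in 202; for a single reaction energy the median shift is 18.8 kcal/mol: at least twice a difference's 0.5 kcal/mol; what is measured is the change of the kind of energy, not the error of the harmonic treatment. Carried over unchanged, this pair's difference would be off by 1.6 kcal/mol, outside the 1.1 kcal/mol allowed; in electronic energy as in free energy, the lower reaction energy belongs to the methoxy member.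

How often such an estimate holds was counted on some computed cases of the class; for further cases it may hold less often.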